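`[H]/[N:2]=[CH:8]/C.N[CH:3]=[O:7]`

Take the two molecules as drawn, and note the methyl group on C8 of the imine and the amino group on C3 of formamide: `[H]/[N:2]=[CH:8]/C.N[CH:3]=[O:7]>>C[C@@H:8]1[O:7][C@H:3](N)[NH:2]1`.

In this step a carbon-nitrogen bond forms, a carbon-oxygen bond forms, a carbon-nitrogen double bond becomes a single bond and a carbon-oxygen double bond becomes a single bond; the steps of its class, steps that start from two molecules, taken from a public data set and computed anew, all share this pattern of bonds between the same elements. Membership goes by the changing bonds and by which of them share an atom, not by what else the molecules bear; the largest member has 9 non-hydrogen atoms.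

What else can you read off the drawing? N2 of the imine bears one hydrogen, C8 bears one hydrogen beside its methyl group, and C3 bears one hydrogen beside its amino group. O7 is the carbonyl oxygen, bonded to C3 alone. Which atoms pair up? The imine nitrogen N2 meets the carbonyl carbon C3, and N2-C3 forms as a new bond. The carbonyl oxygen O7 meets the imine carbon C8, and C8-O7 forms as a new bond. What becomes of the two double bonds? C3-O7 drops to a single bond, and C8-N2 drops to a single bond. What shape do the reacting atoms take at the saddle point? They form a ring of four atoms. And what is new in the product? It is a four-membered ring holding one oxygen and one nitrogen, where N2 bears one hydrogen, and C3 and C8 each carry a configuration as drawn.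

Barriers from the separated molecules, in electronic energy, in the gas phase, on geometries optimised at B3LYP-D3(BJ)/def2-SVP. This step's barrier reads 50.7 kcal/mol at B3LYP/def2-SVP and 46.9 kcal/mol at B3LYP-D3(BJ)/def2-SVP, a move by -3.8 kcal/mol. Among the 88 steps of its class computed alike the median move is -4.7 kcal/mol; between -5.9 kcal/mol and -3.9 kcal/mol lie eight of ten: this step lies over the upper end of that span. A next step of this class computed alike: its barrier at B3LYP/def2-SVP plus the class's median, give or take 1.2 kcal/mol, is what to expect at B3LYP-D3(BJ)/def2-SVP: it held in eight of ten or more of these steps. Left as it stands, this step's 50.7 kcal/mol at B3LYP/def2-SVP lies 3.8 kcal/mol from its barrier at B3LYP-D3(BJ)/def2-SVP; the sum with the median, 46.0 kcal/mol, is 0.9 kcal/mol off, within the allowance; the allowance is the longer of the span's two sides from the median, so a step beyond the end nearer the median can still lie within the allowance. This step is itself among the 88 steps counted.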